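The forecaster had before it only the drawn structures, the list of bonds that change, and the question; no number from the calculation was available to it. The reactant `O=C1C[C@@]2(C[C@H]3C=C[C@@H]2OC3=O)C(=O)O1` carries a lactone bridge across a six-membered carbon ring, and that ring shares a spiro carbon with a cyclic anhydride. In the labelled form `O=C1C[C@@]2(C[C@@H:3]3[C:8](=O)[O:1][C@H:7]2[CH:4]=[CH:2]3)C(=O)O1` the bridge is made of C8 and O1. It is held to the ring by two single bonds, one at C3 and one at C7. C3-C8 breaks and C7-O1 breaks, and carbon dioxide leaves. What remains is the cyclohexadiene `O=C1C[C@]2(C=CC=CC2)C(=O)O1`, with the anhydride ring untouched.

The forecaster reasoned that both bonds would give way in a single six-electron event. It expected the two to be unequally stretched at the saddle point. The forecaster judged the bond from C7 to oxygen to be the weaker and more polarizable of the two, and it thought that the lone pairs on O1 and the growing carbonyl character at C8 would help it open. That bond should therefore be the more stretched one. The carbon-carbon bond was thought to be stronger, and the forecaster expected it to be stretched by a smaller amount. For the barrier, the forecaster argued that extrusions of this kind would call for considerable heating. It thought that the anhydride carbonyls near C7 would work against developing positive character there and would add something to the climb. The forecaster pictured both bonds as roughly midway through breaking with the diene still unflattened, so it expected a saddle point in the middle of the path.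

The geometry comes next. The calculation starts from C3-C8 at 1.53 Å at the reactant end of the path and C7-O1 at 1.44 Å. At the saddle point it gives 1.77 Å for C3-C8 and 2.19 Å for C7-O1 at the transition state. A word on definitions is needed here: by bond order is meant the Wiberg bond order in the IAO basis, by charge the IAO charge, at B3LYP-D3(BJ)/def2-SVP. On that scale, the bond order of C7-O1 at the transition state, 0.27, is smaller than that of C3-C8, 0.60. Expressed as progress, the calculation finds that C3-C8 has made 36% of its change in bond order at the transition state, while C7-O1 has made 71% of its change in bond order. For the pair, the two breaking bonds have made 53% of their change in bond order on average. As to the course of the reaction, the path runs in one stage, and along the path C7-O1 changes before C3-C8.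

The question of height remains, and it needs a convention: barriers are counted from the minimum at the reactant end of the path; unless something else is named they are given in electronic energy, in the gas phase, at ωB97M-V/def2-TZVP//B3LYP-D3(BJ)/def2-SVP. The calculation gives a 39.5 kcal/mol barrier in electronic energy above the minimum at the reactant end of the path at ωB97M-V/def2-TZVP//B3LYP-D3(BJ)/def2-SVP in the gas phase. The choice of functional matters for this figure: the same saddle point gives a barrier in electronic energy above the minimum at the reactant end of the path in the gas phase of 32.5 kcal/mol at B3LYP-D3(BJ)/def2-SVP, 42.6 kcal/mol at M06-2X/def2-SVP, 37.8 kcal/mol at PBE0-D3(BJ)/def2-SVP, 37.4 kcal/mol at ωB97X-D/def2-TZVP and 39.5 kcal/mol at ωB97M-V/def2-TZVP. Across the whole step the calculation gives a reaction energy of -5.7 kcal/mol in electronic energy between the minima at the two ends of the path at ωB97M-V/def2-TZVP//B3LYP-D3(BJ)/def2-SVP in the gas phase.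

The guesses can now be taken one by one. On the carbon-carbon distance, the blind forecast of 2.15 Å for C3-C8 at the transition state came out 0.38 Å too long. On the carbon-oxygen distance, the forecast of 2.35 Å for C7-O1 came out 0.16 Å too long. On the energy, the blind forecast of 33.0 kcal/mol for the barrier in electronic energy above the minimum at the reactant end of the path at ωB97M-V/def2-TZVP//B3LYP-D3(BJ)/def2-SVP in the gas phase came out 6.5 kcal/mol too low. On the place of the saddle point along the path, the blind forecast that the transition state would be central holds: this is a central transition state.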